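Two new bonds have to be made in `Brc1ccc(/[CH:3]=[S+:2]/[O-:7])cc1.CS[CH:6]=[CH2:1]>>CS[C@H:6]1[O:7][S:2][C@H:3](c2ccc(Br)cc2)[CH2:1]1`: C3-C1 and O7-C6. The drawing also asks that C3-S2 drops to a single bond and that C1-C6 drops to a single bond. The step drawn here, read from left to right, is a 1,3-dipolar cycloaddition of a sulfine (a thiocarbonyl oxide) to an alkene.

Take the sulfine `[O-:7]/[S+:2]=[CH:3]/c1ccc(Br)cc1` atom by atom. C3 carries one hydrogen and an aryl ring with bromine para to C3. C3 is double-bonded to S2, and S2 carries O7. As drawn, S2 has the formal plus charge and O7 the formal minus charge, so the three atoms C3, S2 and O7 make up the dipole. The alkene `[CH2:1]=[CH:6]SC` offers two carbons. C1 is the bare methylene end, while C6 carries one hydrogen and the methylthio group.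

The labels tell which end meets which: C3 is joined to C1, and O7 is joined to C6. S2 stands between O7 and C3 on both sides of the arrow, and C1 and C6 stay bonded to each other, so a ring of five atoms closes. That ring is the drawn product `CS[C@@H:6]1[CH2:1][C@@H:3](c2ccc(Br)cc2)[S:2][O:7]1`. The aryl ring stays on C3 and the methylthio group stays on C6, and both of these carbons are stereocentres in the drawing. S2 and O7 carry no formal charge there.

Two conventions apply from here on. Barriers are counted from the complex of the two partners; unless something else is named they are given in electronic energy, in the gas phase, at B3LYP-D3(BJ)/def2-SVP. The bond orders are of Wiberg's kind, in the IAO basis. In the calculation the transition state is exo, with the methylthio group as the reference, and its reacting atoms form a ring of five atoms. The path has a single stage.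

The two bonds to watch are C3-C1 and O7-C6. 1% into the stretch of the path in which the bonds change, the electronic energy at B3LYP-D3(BJ)/def2-SVP in the gas phase stands at 6.4 kcal/mol above the complex of the two partners; C3-C1 is 2.65 Å long (bond order 0.07), O7-C6 is 2.75 Å long (0.04).

Where does the transition state lie? The transition state lies at 39% of the stretch of the path in which the bonds change.

How far have the bond changes come by then? Judged by how far the bond changes have come at the transition state, 35% on average (under 40% early, over 60% late), the transition state is early; the per cent of the stretch says where it lies on the way, which is another measure.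

How high does the transition state stand? The calculation gives a 13.6 kcal/mol barrier in electronic energy above the complex of the two partners at B3LYP-D3(BJ)/def2-SVP in the gas phase, beside an 18.7 kcal/mol barrier in electronic energy above the complex of the two partners at ωB97M-V/def2-TZVP//B3LYP-D3(BJ)/def2-SVP in the gas phase.

Do C3-C1 and O7-C6 form together, or one after the other? Along the path O7-C6 lags behind C3-C1.

Now back to the same pairs, C3 with C1 and O7 with C6. 77% into the stretch of the path in which the bonds change, the electronic energy at B3LYP-D3(BJ)/def2-SVP in the gas phase stands at 4.6 kcal/mol below the complex of the two partners; C3-C1 is 1.58 Å long (bond order 0.93), O7-C6 is 1.95 Å long (0.63). The point at 77% of that stretch is not the path's end: its energy stands 27.8 kcal/mol above the minimum at the product end of the path. The computed step has a reaction energy of -32.4 kcal/mol in electronic energy between the minima at the two ends of the path at B3LYP-D3(BJ)/def2-SVP in the gas phase.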